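Two bonds have to be made in `Fc1ccccc1[C:1]#[N+:3][O-:8].CO[C:2]#[CH:9]>>CO[c:2]1[o:8][n:3][c:1](-c2ccccc2F)[cH:9]1`: C1-C9 and O8-C2 are new, and no pair of atoms in the drawing comes apart. On the left, C1 carries the fluorinated benzene ring and is triply bonded to N3, which bears the formal positive charge. O8 sits on N3 and bears the formal negative charge. In the other partner, C2 carries the methoxy group and is triply bonded to C9, which keeps its hydrogen. Follow the labels into `CO[c:2]1[cH:9][c:1](-c2ccccc2F)[n:3][o:8]1` and you find a five-membered ring made of C1, N3, O8, C2 and C9, with the methoxy group on C2 beside O8 and the fluorinated ring on C1 beside N3.

The step drawn here, read from left to right, is a 1,3-dipolar cycloaddition of a nitrile oxide to an alkyne.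

At the saddle point the reacting atoms form a ring of five atoms. That saddle point and the minima on both sides were optimised at B3LYP-D3(BJ)/def2-SVP, and every other level used here is a single point on those geometries. What does a chemist reading the paper get from each level? How high is the barrier to this one saddle point, and how far apart do the numbers stand? For everything that comes now, the level is B3LYP-D3(BJ)/def2-SVP in the gas phase, the energies are given in electronic energy and a barrier is counted from the separated molecules, unless something else is named.

Four other levels stand beside the reference, taken one functional after another. The opening comparison keeps the geometry and swaps the level for a small basis set. With B3LYP-D3(BJ)/def2-SVP as the reference, B3LYP/6-31G(d)//B3LYP-D3(BJ)/def2-SVP gives a barrier, counted from the separated molecules, that is 3.5 kcal/mol higher, in electronic energy in the gas phase (this shift includes the effect of dropping the dispersion correction). A second functional comes in with two basis sets, the smaller one taken up here. With B3LYP-D3(BJ)/def2-SVP as the reference, ωB97X-D/def2-SVP//B3LYP-D3(BJ)/def2-SVP gives a barrier, counted from the separated molecules, that is 4.2 kcal/mol higher, in electronic energy in the gas phase. Now the same functional with the other basis set. With B3LYP-D3(BJ)/def2-SVP as the reference, ωB97X-D/6-311+G(d,p)//B3LYP-D3(BJ)/def2-SVP gives a barrier, counted from the separated molecules, that is 5.2 kcal/mol higher, in electronic energy in the gas phase. The remaining single point brings a third functional. With B3LYP-D3(BJ)/def2-SVP as the reference, ωB97M-V/def2-TZVP//B3LYP-D3(BJ)/def2-SVP gives a barrier, counted from the separated molecules, that is 5.0 kcal/mol higher, in electronic energy in the gas phase.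

So much for the shifts; now the barriers themselves, in the same order. The reference is a barrier that comes to 8.4 kcal/mol above the separated molecules, in electronic energy at B3LYP-D3(BJ)/def2-SVP in the gas phase. The opening single point gives a barrier that comes to 11.9 kcal/mol above the separated molecules, in electronic energy at B3LYP/6-31G(d)//B3LYP-D3(BJ)/def2-SVP in the gas phase. With the second functional, the calculation has a barrier that comes to 12.6 kcal/mol above the separated molecules, in electronic energy at ωB97X-D/def2-SVP//B3LYP-D3(BJ)/def2-SVP in the gas phase. Its other basis set yields a barrier that comes to 13.6 kcal/mol above the separated molecules, in electronic energy at ωB97X-D/6-311+G(d,p)//B3LYP-D3(BJ)/def2-SVP in the gas phase. The third functional gives a barrier that comes to 13.4 kcal/mol above the separated molecules, in electronic energy at ωB97M-V/def2-TZVP//B3LYP-D3(BJ)/def2-SVP in the gas phase.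

And the whole step, from the two starting molecules to the finished ring? The reference has a reaction energy of -91.1 kcal/mol between the separate, relaxed molecules of the two sides, in electronic energy at B3LYP-D3(BJ)/def2-SVP in the gas phase. The opening single point gives a reaction energy of -90.2 kcal/mol between the separate, relaxed molecules of the two sides, in electronic energy at B3LYP/6-31G(d)//B3LYP-D3(BJ)/def2-SVP in the gas phase. Next stands a reaction energy of -97.3 kcal/mol between the separate, relaxed molecules of the two sides, in electronic energy at ωB97X-D/def2-SVP//B3LYP-D3(BJ)/def2-SVP in the gas phase. The other basis set of that functional yields a reaction energy of -91.6 kcal/mol between the separate, relaxed molecules of the two sides, in electronic energy at ωB97X-D/6-311+G(d,p)//B3LYP-D3(BJ)/def2-SVP in the gas phase. The third functional gives a reaction energy of -95.3 kcal/mol between the separate, relaxed molecules of the two sides, in electronic energy at ωB97M-V/def2-TZVP//B3LYP-D3(BJ)/def2-SVP in the gas phase.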